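Notes to self on a pair of four-ring shifts. Read the structures as drawn. The hydroxy member is `C=[CH:5][CH2:9][C:6](O)=[O:8]`, going to `C=[CH:5][O:8][C:6](O)=[CH2:9]`. The 1-hydroxyvinyl member is `C=C(O)[C:6](=[O:8])[CH2:9][CH:5]=C`, going to `C=C(O)[C:6]([O:8][CH:5]=C)=[CH2:9]`. In both, C5 is a vinyl carbon bonded to the methylene C9, C9 is bonded to the carbonyl carbon C6, and C6 carries the carbonyl oxygen O8. The one thing that varies is the other group on C6. C6 neither gains nor gives up a neighbour, but it sits next to both O8 and C9 inside the ring of four reacting atoms.

Bond bookkeeping from the drawings, for either member: C5-O8 forms. The bond between C5 and C9 breaks. C6-O8 drops to a single bond. The bond between C6 and C9 rises to a double bond.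

What would one expect with no numbers at hand? The forecaster reasoned that a hydroxy group directly on C6 should feed its lone pair into the carbonyl and stabilise that double bond. It thought that this stabilisation would be gone in the product and partly gone in the ring. For the other member the forecaster argued that the carbonyl would have less to give up. It reasoned that the new double bond should join the neighbouring enol double bond in conjugation, and that some of this would be felt at the saddle point. The forecaster thought the larger group might also take up charge separation between O8 and C5. On the size of the gap the forecaster guessed a definite value.

Conventions before any energy: unless something else is named, an energy here is an electronic energy at B3LYP-D3/TZVP in the gas phase, and a barrier is counted from the reactant as the data set optimised it on its own. The energies are the RGD1 data set's own, at B3LYP-D3/TZVP; the set assigned each saddle point to its reaction with a trained classifier and reports no path followed from any of them at a DFT level; bond orders and charges are ours, at B3LYP-D3(BJ)/def2-SVP on the data set's geometries.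

On which member: the blind forecast that the 1-hydroxyvinyl member would have the lower barrier holds: the barrier in electronic energy at B3LYP-D3/TZVP in the gas phase (above the reactant as the data set optimised it on its own) for the hydroxy member, 90.6 kcal/mol, is higher than that for the 1-hydroxyvinyl member, 79.4 kcal/mol. The calculation gives the difference directly: the barrier in electronic energy at B3LYP-D3/TZVP in the gas phase (above the reactant as the data set optimised it on its own) of the 1-hydroxyvinyl member lies 11.2 kcal/mol below that of the hydroxy member. On its size: the blind forecast of 4.0 kcal/mol for the gap by which the 1-hydroxyvinyl member would lie below the other, both barriers taken in electronic energy at B3LYP-D3/TZVP in the gas phase (above the reactant as the data set optimised it on its own), came out 7.2 kcal/mol too small.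

Now the two saddle points side by side. For wording, by bond order is meant the Wiberg bond order in the IAO basis, at B3LYP-D3(BJ)/def2-SVP on the data set's geometries. The group sits on C6, and O8 hangs on C6. The bond to ask about next is C5-O8: the share of its change in bond order that C5-O8 has made at the transition state of the hydroxy member, 51%, and that at the transition state of the 1-hydroxyvinyl member, 54%, are about the same. Then the breaking bond: the share of its change in bond order that C9-C5 has made at the transition state of the hydroxy member, 54%, and the share of its change in bond order that C5-C9 has made at the transition state of the 1-hydroxyvinyl member, 50%, are about the same. Within each member: C9-C5 and C5-O8 are about equally far along at the transition state of the hydroxy member, and C5-O8 and C5-C9 are about equally far along at the transition state of the 1-hydroxyvinyl member. On position, the transition state is central in both members.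

Distances: the calculation gives C5-O8 at 1.76 Å and C9-C5 at 2.07 Å at the transition state of the hydroxy member. The other saddle point shows C5-O8 at 1.73 Å and C5-C9 at 2.01 Å at the transition state of the 1-hydroxyvinyl member. For the breaking bond set side by side, C5-C9 at the transition state of the 1-hydroxyvinyl member, 2.01 Å, is shorter than C9-C5 at the transition state of the hydroxy member, 2.07 Å.

Finally the product side of each step, as the calculation has it: the reaction energy in electronic energy at B3LYP-D3/TZVP in the gas phase (between the molecules of the two sides, each as the data set optimised it on its own) for the hydroxy member, 34.5 kcal/mol, is higher than that for the 1-hydroxyvinyl member, 16.6 kcal/mol.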